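`C[N+:5](C)([O-:8])[CH2:7][C:3]#[C:2]c1ccco1>>C[N:5](C)[O:8][C:2](c1ccco1)=[C:3]=[CH2:7]`

`C[N+:5](C)([O-:8])[CH2:7][C:3]#[C:2]C1CCCC1>>C[N:5](C)[O:8][C:2](C1CCCC1)=[C:3]=[CH2:7]`

One class holds both reactions shown: taken from left to right as drawn, either one is a [2,3] shift of propargylamine N-oxides to O-allenyl hydroxylamines.

Both reactions share one core on each side, so I read them as a single case. On the left-hand side of the 2-furyl member and of the cyclopentyl member stands a three-carbon chain, C7, C3 and C2, with N5 on the methylene carbon C7. N5 carries two methyl groups and O8, with a formal plus charge on N5 and a formal minus charge on O8. On the right-hand side stands an allene with C7 as its methylene end, and both formal charges are gone. The new bond is C2-O8, and C7-N5 is lost. C3-C7, a single bond on the left-hand side, rises to a double bond. C2-C3 is drawn triple on the left-hand side and double on the right-hand side. The one group that changes sits on C2. The 2-furyl member has a five-membered ring of four carbons and one oxygen there, joined through the carbon next to that oxygen. The cyclopentyl member has a saturated ring of five carbons. On both sides of each reaction, this group stands directly on C2, an atom whose bonds change.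

The four numbers rest on the structures optimised at B3LYP-D3(BJ)/def2-SVP, on which the harmonic frequencies are computed at the same level; reaction energies are ranked with their signs, the more negative being the lower, and not ranked at 1.0 kcal/mol or less apart; the four reaction energies are computed at B3LYP-D3(BJ)/def2-SVP for the gas phase; one definition serves both members: right-hand side less left-hand side, taken between the reactant and the product, each at its lowest located minimum; the zero-point-corrected energy of a molecule is its electronic energy together with what its harmonic vibrations hold at absolute zero.

In electronic energy, -18.1 kcal/mol is computed as the reaction energy of the 2-furyl member, -19.8 kcal/mol as that of the cyclopentyl member: a difference of 1.7 kcal/mol, and the cyclopentyl member lies lower.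

The reaction energies in the zero-point-corrected energy are -19.6 kcal/mol (the 2-furyl member) and -21.2 kcal/mol (the cyclopentyl member); the difference comes to 1.6 kcal/mol, and the lower value belongs to the cyclopentyl member.

Subtracting the 2-furyl member's reaction energy from the cyclopentyl member's gives the energy of a formal exchange: the cyclopentyl member's reaction forwards, the 2-furyl member's backwards.

On going from electronic energy to the zero-point-corrected energy the reaction energy of the 2-furyl member shifts by -1.5 kcal/mol, the one of the cyclopentyl member by -1.4 kcal/mol: the difference goes from -1.7 kcal/mol to -1.6 kcal/mol, a change of 0.1 kcal/mol.

In this class, where 46 pairs of 36 reactions are counted, by size, reaction energies shift by 0.7 kcal/mol in the median and differences change by 0.1 kcal/mol; eight in ten differences change by no more than 0.1 kcal/mol; a lower member is named in electronic energy in 25 pairs; in the zero-point-corrected energy that member stays lower in 23, gives way in none, and the call is too close in 2; the pairs counted for the class include this pair.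

For one more pair from the class, the difference in the zero-point-corrected energy can be put equal to the one in electronic energy, a rule that is off by 0.1 kcal/mol or less eight times out of ten; the lower member stays the lower in 23 of 25 pairs that can be ranked; one reaction energy alone shifts by 0.7 kcal/mol in the median, at least double the 0.1 kcal/mol of a difference; agreement between the two settings is counted; the accuracy of the harmonic treatment is a separate matter.

This pair: a change of 0.1 kcal/mol in the difference, within the 0.1 kcal/mol that covers eight pairs in ten; and the cyclopentyl member keeps the lower reaction energy from electronic energy to the zero-point-corrected energy.

How often such an estimate holds was counted on some computed cases of the class; for further cases it may hold less often.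

B3LYP-D3(BJ)/def2-SVP puts the electronic reaction energies too low: on the same geometries ωB97M-V/def2-TZVP gives -12.8 kcal/mol for the 2-furyl member and -13.4 kcal/mol for the cyclopentyl member. By those values the two reaction energies are too close to rank. With zero-point energy, by the same corrections as above, they become -14.3 kcal/mol for the 2-furyl member and -14.8 kcal/mol for the cyclopentyl member, so there the two reaction energies are too close to rank.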